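The first thought on seeing `COC[N:8]=[N+:2]=[N-:3].C/[CH:7]=[CH:1]\[N+](=O)[O-]>>COC[N:8]1[N:2]=[N:3][C@H:1]([N+](=O)[O-])[C@@H:7]1C` would be for its nitro group. The step drawn here, read from left to right, is a 1,3-dipolar cycloaddition of an azide to an alkene. Partner A is `COC[N:8]=[N+:2]=[N-:3]`, which bears N2, N3 and N8, and partner B is `C/[CH:7]=[CH:1]\[N+](=O)[O-]`, which bears C1 and C7. Read the drawing slowly before trusting any thought about it. C1 carries the nitro group, C7 carries the methyl group, and the two are joined by a double bond in partner B. In partner A the three nitrogens form a chain, with the methoxymethyl group on N8 and nothing on N3. For the ring to close, N8 must reach C7 and N3 must reach C1. Two bonds form, N8-C7 and N3-C1, and a ring of five atoms results. N8-N2 drops to a single bond, and so does C7-C1.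

What can be argued from this alone? The forecaster reasoned that the nitro group would make the alkene strongly electron-poor. It reasoned that C7 would be the more electrophilic carbon. It mistook N3 for the more nucleophilic end of the azide and N8 for the more electrophilic end, when in an azide the substituted nitrogen is the nucleophilic end and the terminal one the electrophilic end. On that mistaken premise, the forecaster judged the pairing of N3 with C1 and N8 with C7, in fact the more favourable polarity match, to be the less favourable one. It concluded that the barrier should stand somewhat above that of the best-matched approach. Which forming bond would be the tighter one at the transition state? The forecaster reasoned that N3 would be the end to lead bond formation, so N3-C1 should be the shorter forming bond and N8-C7 the longer. The forecaster pictured a central transition state roughly midway along the path.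

Each of these claims now needs its number. Is there one event to speak of, or several? The path has a single stage, and its transition state has a single imaginary frequency of 399i cm-1. What moves in that mode? N8-C7 makes up 46% of the stretching of the two forming bonds in the imaginary mode, and N3-C1 makes up 54% of the stretching of the two forming bonds in the imaginary mode.

How close do the reacting ends stand at the saddle point? Between N8 and C7 the optimised structure has an N8-C7 distance of 2.08 Å at the transition state. The forecast of 2.30 Å for N8-C7 turned out 0.22 Å too long. The other contact shows an N3-C1 distance of 2.21 Å. The forecast of 2.15 Å for N3-C1 turned out 0.06 Å too short, which counts as a hit. Side by side, N3-C1 at the transition state, 2.21 Å, is longer than N8-C7, 2.08 Å. The forecast that N3-C1 would be the shorter forming bond does not hold. A distance needs an end point to be read against. The finished ring has an N8-C7 distance of 1.47 Å at the product end of the path and an N3-C1 distance of 1.47 Å.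

How much bond is there at those distances? Charges are IAO charges and bond orders are Wiberg bond orders in the IAO basis, at B3LYP-D3(BJ)/def2-SVP. The new contacts carry an N8-C7 bond order of 0.37 at the transition state and an N3-C1 bond order of 0.31. Inside the partners, the computed structure keeps an N8-N2 bond order of 1.41, a C7-C1 bond order of 1.46 and an N2-N3 bond order of 2.14. How far has each forming bond come on its way? N8-C7 has covered 39% of the way to its product bond order, and N3-C1 has covered 30% of the way to its product bond order. On average the two forming bonds stand at 34% of their change in bond order. The blind forecast that the transition state would be central does not hold: the saddle point is early.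

What remains is the price. What follows is electronic energy at ωB97M-V/def2-TZVP on geometries from B3LYP-D3(BJ)/def2-SVP in the gas phase, with each barrier counted from the complex of the two partners, wherever nothing else is named. The orbitals offer one handle on the meeting of the partners: the gap from the HOMO of partner B to the LUMO of partner A at B3LYP-D3(BJ)/def2-SVP, 7.0 eV, is larger than the gap from the HOMO of partner A to the LUMO of partner B at B3LYP-D3(BJ)/def2-SVP, 4.9 eV. How is the cost of the geometry shared? The electronic distortion energy of partner A at B3LYP-D3(BJ)/def2-SVP in the gas phase, 20.8 kcal/mol, is larger than that of partner B, 9.7 kcal/mol. Set against that cost is an electronic interaction energy of -20.3 kcal/mol between the two distorted partners at the transition state at B3LYP-D3(BJ)/def2-SVP in the gas phase. The step as a whole ends with a reaction energy of -27.2 kcal/mol between the minima at the two ends of the path, in electronic energy at ωB97M-V/def2-TZVP//B3LYP-D3(BJ)/def2-SVP in the gas phase. Two barriers remain to be read. One is a barrier that comes to 10.3 kcal/mol above the separated molecules, in electronic energy at B3LYP-D3(BJ)/def2-SVP in the gas phase. The other, the one this inquiry set out to find, is a barrier that comes to 21.3 kcal/mol above the complex of the two partners, in electronic energy at ωB97M-V/def2-TZVP//B3LYP-D3(BJ)/def2-SVP in the gas phase. The blind forecast of 22.0 kcal/mol for the barrier in electronic energy above the complex of the two partners at ωB97M-V/def2-TZVP//B3LYP-D3(BJ)/def2-SVP in the gas phase turned out 0.7 kcal/mol too high, which counts as a hit.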